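How high is the barrier for opening this small ring, and how much does the number depend on the level of theory?

Let us begin with the bonds that change, which you can read off the reaction itself: `C[C@@H:2]1[O:4][CH:1]=[C:7]1C1CC1>>C/[CH:2]=[C:7](\C1CC1)[CH:1]=[O:4]`. O4-C2 breaks, and that is the bond that opens the ring. O4-C1 rises to a double bond, C7-C2 rises to a double bond, and C1-C7 drops to a single bond. Now look at the left side again. C2, O4, C1 and C7 make up a ring of four atoms, with a methyl group on C2 and a cyclopropyl group on C7. On the right side that ring is gone: the chain runs from the methyl group through C2 and C7 to C1, O4 is a carbonyl oxygen on C1, and the cyclopropyl group stays on C7. No atom has left or joined the molecule.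

The step drawn here, read from left to right, is a four-electron ring opening of a 2H-oxete.

The geometries come from one level: the saddle point and the minima on both sides were optimised at B3LYP-D3(BJ)/def2-SVP, and each other level you will meet is a single point on those structures. That leaves three questions. How high is the saddle point above the ring? What does the step as a whole come to? And how far do these two numbers differ from one level to the next?

Barriers are counted from the reactant at its lowest located minimum; unless something else is named they are given in electronic energy, in the gas phase, at B3LYP-D3(BJ)/def2-SVP. For the opening of the ring, the calculation finds a barrier in electronic energy above the reactant at its lowest located minimum at B3LYP-D3(BJ)/def2-SVP in the gas phase that comes to 24.0 kcal/mol. Carrying on past the saddle point to the open chain, you arrive at a reaction energy in electronic energy between the separate, relaxed molecules of the two sides at B3LYP-D3(BJ)/def2-SVP in the gas phase that comes to -27.2 kcal/mol.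

For the ring opening, a first single point on the same structures returns a barrier in electronic energy above the reactant at its lowest located minimum at M06-2X/def2-TZVP//B3LYP-D3(BJ)/def2-SVP in the gas phase that comes to 29.6 kcal/mol. In electronic energy in the gas phase, the change from B3LYP-D3(BJ)/def2-SVP to M06-2X/def2-TZVP//B3LYP-D3(BJ)/def2-SVP raises the barrier, counted from the reactant at its lowest located minimum, by 5.6 kcal/mol. For the two ends of the step, you get a reaction energy in electronic energy between the separate, relaxed molecules of the two sides at M06-2X/def2-TZVP//B3LYP-D3(BJ)/def2-SVP in the gas phase that comes to -24.0 kcal/mol.

A second single point gives the ring opening a barrier in electronic energy above the reactant at its lowest located minimum at PBE0-D3(BJ)/def2-TZVP//B3LYP-D3(BJ)/def2-SVP in the gas phase that comes to 26.2 kcal/mol. In electronic energy in the gas phase, the change from B3LYP-D3(BJ)/def2-SVP to PBE0-D3(BJ)/def2-TZVP//B3LYP-D3(BJ)/def2-SVP raises the barrier, counted from the reactant at its lowest located minimum, by 2.2 kcal/mol. The two ends of the step stand at a reaction energy in electronic energy between the separate, relaxed molecules of the two sides at PBE0-D3(BJ)/def2-TZVP//B3LYP-D3(BJ)/def2-SVP in the gas phase that comes to -23.0 kcal/mol.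

In a third single point, the same ring, with O4-C2 breaking, meets a barrier in electronic energy above the reactant at its lowest located minimum at ωB97X-D/def2-TZVP//B3LYP-D3(BJ)/def2-SVP in the gas phase that comes to 27.1 kcal/mol. In electronic energy in the gas phase, the change from B3LYP-D3(BJ)/def2-SVP to ωB97X-D/def2-TZVP//B3LYP-D3(BJ)/def2-SVP raises the barrier, counted from the reactant at its lowest located minimum, by 3.0 kcal/mol. Between the ring and the open chain, the calculation closes with a reaction energy in electronic energy between the separate, relaxed molecules of the two sides at ωB97X-D/def2-TZVP//B3LYP-D3(BJ)/def2-SVP in the gas phase that comes to -24.4 kcal/mol.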